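Start with what is drawn. The reactant `C[C:1](=[C:4]=O)/[CH:5]=[CH:8]/N` is an open chain. C1 carries a methyl group and is doubly bonded to C4, and C4 is in turn doubly bonded to an oxygen atom. C1 is also joined to C5, and C5 is doubly bonded to C8, the end carbon, which bears the amino group and one hydrogen. The product `C[C:1]1=[CH:5][CH:8](N)[C:4]1=O` is a ring of four carbon atoms with a carbonyl group at C4, the methyl group still on C1 and the amino group still on C8.

Comparing the two drawings gives the bookkeeping. C8-C4 forms, and that is the one new bond. C1-C4 drops to a single bond. C1-C5 rises to a double bond. C5-C8 drops to a single bond. No bond breaks outright, and no atom leaves the molecule.

What would one expect from these structures alone? The forecaster pictured a ring closure of four electrons in which the amino-bearing end carbon turns toward the carbon next to oxygen. The forecaster reasoned that the amino group pushes electron density into the chain while the carbon next to oxygen is poor in it, so that the closure should cost less than that of a chain with no such group. The forecaster argued that the same amino group steadies the open chain and takes away part of the driving force, and it thought that this conjugation is given up once C8 has four single bonds. Weighing the two, it expected the new bond to stand about midway at the saddle point. The forecaster thought that nothing in the drawings points to an intermediate, so the bond making and the shifting of double bonds should be one continuous motion over one saddle.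

Now to the path itself, with two conventions set down beforehand. For the energies, the level is B3LYP-D3(BJ)/def2-SVP in the gas phase and the energies are given in electronic energy, unless something else is named; a barrier is counted from the minimum at the reactant end of the path. For the bonds, by bond order is meant the Wiberg bond order in the IAO basis.

The thing to watch is the gap between C8 and C4, the two ends that have to meet. On the way up toward the top, at 26% of the stretch of the path in which the bonds change the electronic energy at B3LYP-D3(BJ)/def2-SVP in the gas phase is 19.9 kcal/mol above the minimum at the reactant end of the path, with C8-C4 at 2.28 Å (bond order 0.20).

How high is the top? The calculation finds a barrier in electronic energy above the minimum at the reactant end of the path at B3LYP-D3(BJ)/def2-SVP in the gas phase that comes to 24.0 kcal/mol. Recomputing the energy on the same geometries yields a barrier in electronic energy above the minimum at the reactant end of the path at ωB97M-V/def2-TZVP//B3LYP-D3(BJ)/def2-SVP in the gas phase that comes to 25.1 kcal/mol. On the height of the climb: the blind forecast of 22.0 kcal/mol for the barrier in electronic energy above the minimum at the reactant end of the path at B3LYP-D3(BJ)/def2-SVP in the gas phase came out 2.0 kcal/mol too low, which counts as a hit.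

Where on the path does the top stand? The blind forecast that the transition state would be central holds: judged by how far the bond changes have come, the transition state is central.

Past the top, the same pair of atoms is again what to look at, now close to the product end of the stretch. There, at 98% of the stretch of the path in which the bonds change the electronic energy at B3LYP-D3(BJ)/def2-SVP in the gas phase is 8.0 kcal/mol above the minimum at the reactant end of the path, with C8-C4 at 1.65 Å (bond order 0.84).

That leaves the number of events between chain and ring. The blind forecast that the path would run in one stage holds: the path runs in one stage.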